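The question asks how high the barrier of the step `CC(C)(C)S[C@:5]1([F:6])[CH-:3]C=C([N+](=O)[O-])C=[CH:2]1>>CC(C)(C)S[c:5]1[cH:3]cc([N+](=O)[O-])c[cH:2]1.[F-:6]` is, and which number the word barrier stands for.

On the left, C5 has four single bonds: to the sulfur of a tert-butylthio group, to F6, to C3 and to C2. C3 bears the formal negative charge. The rest of the ring holds two carbon-carbon double bonds as drawn, one of them at the carbon that carries the nitro group and one at C2. That nitro group stands para to C5. On the right stand a neutral aromatic ring, with the sulfur still on C5, and a fluoride ion. The formal negative charge drawn on C3 on the left stands on the fluoride on the right. C5-F6 breaks. C5-C3 and C5-C2 gain double-bond character.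

As drawn, from left to right, this step is an elimination step of a nucleophilic aromatic substitution (the halide leaves the sigma complex).

The forecaster reasoned that regaining the aromatic ring should provide the driving force. It reasoned that the nitro group should stabilise the reactant by spreading its negative charge and add to the barrier. The forecaster expected the ring charge to push the fluoride out. The forecaster argued that the medium would stabilise the departing fluoride only in part. The forecaster judged that the gain of the ring should outweigh the lost spread of charge and the cost of a bare fluoride.

This answer now goes through two settings behind the number: the kind of energy and the level of theory. The saddle point stays one and the same structure throughout. Unless the sentence names something else, read every energy as electronic energy at ωB97M-V/def2-TZVP on geometries from B3LYP-D3(BJ)/ma-def2-SVP (with p functions on hydrogen) in a conductor-like polarizable continuum model of dimethyl sulfoxide and every barrier as measured from the reactant at its lowest located minimum; the geometries were optimised in that medium too.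

The starting point is the bare electronic energy. The calculation finds a 5.4 kcal/mol barrier above the reactant at its lowest located minimum, in electronic energy at ωB97M-V/def2-TZVP//B3LYP-D3(BJ)/ma-def2-SVP (with p functions on hydrogen) in a conductor-like polarizable continuum model of dimethyl sulfoxide. The blind forecast of 7.0 kcal/mol for the barrier in electronic energy above the reactant at its lowest located minimum at ωB97M-V/def2-TZVP//B3LYP-D3(BJ)/ma-def2-SVP (with p functions on hydrogen) in a conductor-like polarizable continuum model of dimethyl sulfoxide lies 1.6 kcal/mol over the calculated value and counts as a hit.

Now the thermal terms enter, one kind of energy at a time. Zero-point energy comes next, with a 4.8 kcal/mol barrier above the reactant at its lowest located minimum, in electronic energy with zero-point energy at ωB97M-V/def2-TZVP//B3LYP-D3(BJ)/ma-def2-SVP (with p functions on hydrogen) in a conductor-like polarizable continuum model of dimethyl sulfoxide. Enthalpy brings a 4.7 kcal/mol barrier above the reactant at its lowest located minimum, in enthalpy at ωB97M-V/def2-TZVP//B3LYP-D3(BJ)/ma-def2-SVP (with p functions on hydrogen) in a conductor-like polarizable continuum model of dimethyl sulfoxide.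

The activation quantity that enters the rate of the step is the difference between the saddle point and the reactant once all thermal terms are counted. The harmonic treatment yields a 4.9 kcal/mol barrier above the reactant at its lowest located minimum, in free energy (harmonic, 1 atm) at ωB97M-V/def2-TZVP//B3LYP-D3(BJ)/ma-def2-SVP (with p functions on hydrogen) in a conductor-like polarizable continuum model of dimethyl sulfoxide. The treatment of the low modes leads to a 4.8 kcal/mol barrier above the reactant at its lowest located minimum, in free energy (low modes after Grimme, 1 atm) at ωB97M-V/def2-TZVP//B3LYP-D3(BJ)/ma-def2-SVP (with p functions on hydrogen) in a conductor-like polarizable continuum model of dimethyl sulfoxide. The standard state is the last setting of this kind. The harmonic treatment then has a 4.9 kcal/mol barrier above the reactant at its lowest located minimum, in free energy (harmonic, 1 M) at ωB97M-V/def2-TZVP//B3LYP-D3(BJ)/ma-def2-SVP (with p functions on hydrogen) in a conductor-like polarizable continuum model of dimethyl sulfoxide. The low-mode treatment has a 4.8 kcal/mol barrier above the reactant at its lowest located minimum, in free energy (low modes after Grimme, 1 M) at ωB97M-V/def2-TZVP//B3LYP-D3(BJ)/ma-def2-SVP (with p functions on hydrogen) in a conductor-like polarizable continuum model of dimethyl sulfoxide.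

The level of theory is the second setting, with the geometries left as they are. Back in electronic energy, one set of structures, the saddle point and the minima on both sides as optimised at B3LYP-D3(BJ)/ma-def2-SVP (with p functions on hydrogen), gives a barrier in electronic energy above the reactant at its lowest located minimum in a conductor-like polarizable continuum model of dimethyl sulfoxide of 4.2 kcal/mol at B3LYP-D3(BJ)/ma-def2-SVP (with p functions on hydrogen), 7.3 kcal/mol at M06-2X/def2-TZVP, 5.5 kcal/mol at ωB97X-D/def2-TZVP and 5.4 kcal/mol at ωB97M-V/def2-TZVP.

What remains is where the step leads. The step has a -14.8 kcal/mol reaction energy between the minima at the two ends of the path, in electronic energy at ωB97M-V/def2-TZVP//B3LYP-D3(BJ)/ma-def2-SVP (with p functions on hydrogen) in a conductor-like polarizable continuum model of dimethyl sulfoxide. It also has a -19.9 kcal/mol reaction energy between the minima at the two ends of the path, in electronic energy at B3LYP-D3(BJ)/ma-def2-SVP (with p functions on hydrogen) in a conductor-like polarizable continuum model of dimethyl sulfoxide. The calculation adds a -8.2 kcal/mol reaction energy between the separate, relaxed molecules of the two sides, in electronic energy at ωB97M-V/def2-TZVP//B3LYP-D3(BJ)/ma-def2-SVP (with p functions on hydrogen) in a conductor-like polarizable continuum model of dimethyl sulfoxide. The blind forecast of -14.0 kcal/mol for the reaction energy in electronic energy between the separate, relaxed molecules of the two sides at ωB97M-V/def2-TZVP//B3LYP-D3(BJ)/ma-def2-SVP (with p functions on hydrogen) in a conductor-like polarizable continuum model of dimethyl sulfoxide lies 5.8 kcal/mol under the calculated value.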